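`C[C:5]#[N+:4][O-:8].C[C:7]1=[CH:3]CCC1=O>>C[C:5]1=[N:4][O:8][C@@H:3]2CCC(=O)[C@:7]12C`

`C[C:5]#[N+:4][O-:8].COC(=O)[C:7]1=[CH:3]CCC1=O>>COC(=O)[C@@:7]12C(=O)CC[C@@H:3]1[O:8][N:4]=[C:5]2C`

The pair shown is made of two reactions of a single class: from left to right as drawn, a 1,3-dipolar cycloaddition of a nitrile oxide to an alkene each time.

One group separates these two drawings: the methyl member has a methyl group on C7 of the ring ketone, and the methoxycarbonyl member has a methoxycarbonyl group there. Each left-hand side holds two separate molecules. One is the nitrile oxide, the same in both reactions, with C5 triple-bonded to N4, a positive charge on N4, and a negative charge on O8. The other is a five-membered ring ketone whose ring double bond runs from C7 to C3, with C7 bonded to the ketone carbon. Each right-hand side holds one neutral molecule, in which two five-membered rings share C7 and C3. The new ring runs through C5, N4, O8, C3 and C7. Two bonds form in both members: C5-C7 and O8-C3. C7-C3 drops to a single bond, and C5-N4, triple on the left, is double on the right. No link between two atoms is gone. On the left-hand side, the changed group sits directly on C7, an atom whose bonds change. On the right-hand side, it sits on that same atom, now bonded to C5 and one atom away from the O8-C3 bond.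

Either member's reaction energy is a difference between the separate, relaxed molecules of the two sides: right-hand side less left-hand side; neither the kind of energy nor the medium changes: each number is an electronic reaction energy in the gas phase; lower means further towards the negative; at 1.0 kcal/mol or less apart, two reaction energies are too close to call; the same structures, those optimised at B3LYP-D3(BJ)/def2-SVP, are used at both levels.

The methyl member has a reaction energy of -37.9 kcal/mol at B3LYP-D3(BJ)/def2-SVP, the methoxycarbonyl member one of -40.5 kcal/mol: the methoxycarbonyl member is lower in reaction energy by 2.6 kcal/mol.

At B3LYP-D3(BJ)/def2-TZVP, -33.1 kcal/mol is computed as the reaction energy of the methyl member, -34.9 kcal/mol as that of the methoxycarbonyl member; the methoxycarbonyl member's reaction energy is the lower of the two, by 1.8 kcal/mol.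

On paper, the methoxycarbonyl member's reaction forwards and the methyl member's backwards add up to an exchange, whose energy is the methoxycarbonyl member's reaction energy less the methyl member's.

Putting B3LYP-D3(BJ)/def2-TZVP in place of B3LYP-D3(BJ)/def2-SVP shifts the methyl member's reaction energy by +4.8 kcal/mol and the methoxycarbonyl member's by +5.6 kcal/mol; that takes the difference from -2.6 kcal/mol to -1.8 kcal/mol: a change of 0.8 kcal/mol.

From 961 reactions of this class 865 pairs were formed and counted: a reaction energy shifts by 4.4 kcal/mol in the median, a difference by 0.5 kcal/mol (sizes only); eight in ten differences change by 0.9 kcal/mol at most; a lower member can be named at B3LYP-D3(BJ)/def2-SVP in 624 pairs: at B3LYP-D3(BJ)/def2-TZVP the same member is lower in 541, the other in none, and the call is too close in 83; that count includes this pair.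

If a further pair from the class is to be judged, the difference at B3LYP-D3(BJ)/def2-SVP is kept as the estimate at B3LYP-D3(BJ)/def2-TZVP, with 0.9 kcal/mol either way covering eight cases out of ten; in 541 of the 624 ranked pairs the lower member stays the same; the 0.5 kcal/mol of a difference compares with 4.4 kcal/mol for a reaction energy on its own: at least double; whether either level is right in itself, these counts do not say.

For this pair the rule is off by 0.8 kcal/mol, a miss within the 0.9 kcal/mol that covers eight pairs in ten; the methoxycarbonyl member stays the lower member, at B3LYP-D3(BJ)/def2-SVP and at B3LYP-D3(BJ)/def2-TZVP.

How often such an estimate holds was counted on some computed cases of the class; for further cases it may hold less often.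

With the geometries unchanged, a better level, ωB97M-V/def2-TZVP, gives reaction energies of -44.7 kcal/mol for the methyl member and -46.5 kcal/mol for the methoxycarbonyl member.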